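The methyl member is drawn as `C[N:9]=[N+:3]=[N-:7].COC(OC)/[CH:4]=[CH:5]/C>>COC(OC)[C@@H:4]1[N:9](C)[N:3]=[N:7][C@H:5]1C`. On the alkene `C/[CH:5]=[CH:4]/C(OC)OC`, C4 carries the acetal carbon with its two methoxy groups and C5 carries a methyl group. On the azide `C[N:9]=[N+:3]=[N-:7]`, the end nitrogen N9 carries a methyl group and the other end, N7, carries no group at all. The cyanomethyl member keeps that alkene and takes the azide `N#CCN=[N+]=[N-]`.

Where does the change sit? It stands on N9, an atom that gains a bond, and the cyano group is joined to N9 through a methylene carbon. In both members N9-C4 forms and N7-C5 forms, and these two new bonds close a ring of five atoms.

What should the cyano group do to the barrier? The forecaster reasoned that the cyano group would withdraw electron density inductively through the methylene carbon. It expected a lower-lying accepting orbital on the azide to meet the unchanged filled orbital of the alkene, and that the stronger overlap should give the cyanomethyl azide the lower barrier. The forecaster argued that the methylene carbon would insulate the cyano group and damp the effect.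

Unless something else is named, an energy here is an electronic energy at ωB97M-V/def2-TZVP on geometries from B3LYP-D3(BJ)/def2-SVP in the gas phase and a barrier is counted from the separated molecules. For the two barriers, the blind forecast that the cyanomethyl member would have the lower barrier holds: the barrier in electronic energy above the separated molecules at ωB97M-V/def2-TZVP//B3LYP-D3(BJ)/def2-SVP in the gas phase for the methyl member, 19.8 kcal/mol, is higher than that for the cyanomethyl member, 17.9 kcal/mol. The blind forecast of 1.5 kcal/mol for the gap by which the cyanomethyl member would lie below the other, both barriers taken in electronic energy above the separated molecules at ωB97M-V/def2-TZVP//B3LYP-D3(BJ)/def2-SVP in the gas phase, came out 0.4 kcal/mol too small, which counts as a hit. In the calculation, the barrier in electronic energy above the separated molecules at ωB97M-V/def2-TZVP//B3LYP-D3(BJ)/def2-SVP in the gas phase of the methyl member lies 1.9 kcal/mol above that of the cyanomethyl member.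

What does each transition state look like, atom by atom? The bond orders are of Wiberg's kind, in the IAO basis and the charges are IAO charges, at B3LYP-D3(BJ)/def2-SVP. The changed group stands on N9, and the charge there is the place to begin. The charge on N9 at the transition state of the methyl member, -0.20 e, is more positive than that at the transition state of the cyanomethyl member, -0.23 e. At the other end of the azide, the charge on N7 at the transition state of the methyl member, -0.17 e, is more negative than that at the transition state of the cyanomethyl member, -0.14 e. C4, the alkene carbon that bonds to N9, carries -0.13 e on C4 at the transition state of the methyl member, beside -0.11 e on C4 at the transition state of the cyanomethyl member.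

How do the two forming bonds compare between the members? The two members are about the same in the mean share of their change in bond order that the two forming bonds have made, the charge on C5 and the synchronicity, all at the transition state. The transition state is early in both members.

Where does the step end? The reaction energy in electronic energy between the separate, relaxed molecules of the two sides at ωB97M-V/def2-TZVP//B3LYP-D3(BJ)/def2-SVP in the gas phase for the methyl member, -33.3 kcal/mol, is higher than that for the cyanomethyl member, -36.1 kcal/mol.

One question remains: what do the geometry calculation's own energies give for the two barriers? The barrier in electronic energy above the separated molecules at B3LYP-D3(BJ)/def2-SVP in the gas phase for the cyanomethyl member, 10.8 kcal/mol, is lower than that for the methyl member, 13.9 kcal/mol.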